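Start with what sits on the reacting atoms in the drawing: `COc1cccc(-c2cc[c:7]([N+:6]#[C-:3])cc2)c1>>COc1cccc(-c2cc[c:7]([C:3]#[N:6])cc2)c1`. As drawn, from left to right, this step is a rearrangement of an isocyanide to a nitrile.

Three labelled atoms carry the story. C7 is a carbon of a benzene ring, and on the left it holds the isocyano group through N6. N6 stands between C7 and C3 and bears a formal plus charge. C3 is the end atom of the group, with a formal minus charge and no substituent of its own. The two ring positions next to C7 each hold a plain hydrogen, so the reacting carbon has no substituent on either side of it. The one substituent on this ring stands para to C7: a second benzene ring, joined by a single carbon-carbon bond. That second ring has a methoxy group meta to the link between the two rings.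

On the right, the same ring carbon C7 holds the cyano group through C3. C3 now stands between C7 and N6, and N6 is the end atom, with no substituent of its own. The formal charges are gone from the drawing. Reactant and product hold the same atoms in the same numbers, which makes them isomers.

Two bonds change in this step. C7-C3 forms and C7-N6 breaks, and C7 is the atom common to both. The triple bond between C3 and N6 is drawn on both sides, so the two atoms of the group stay joined to each other, and what differs is which of them is attached to the ring. The hydrogens on the ring, the link between the two rings and the methoxy group all read the same on the left and on the right.

For anyone reading this substrate, the whole change is confined to one ring carbon and the two atoms of its group. At the saddle point, how far have C7-C3 and C7-N6 come? A path was traced from that point down to the isocyanide at one end and the nitrile at the other.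

Energies are electronic, at B3LYP-D3(BJ)/def2-SVP in the gas phase, counted from the minimum at the reactant end of the path; how far a bond has come means the share made of its change in Wiberg bond order between the path's two ends. The barrier comes to 42.0 kcal/mol, the reaction energy to -19.4 kcal/mol. The saddle point in numbers: C7-C3 1.63 Å (bond order 0.70) and C7-N6 1.79 Å (bond order 0.44). At the saddle point the two forming and breaking bonds have come 61% of their way on the mean; its class, 195 steps computed alike, has a median of 61%, with eight of ten from 53% to 62%: this step lies at that median. Three classes, computed alike and ordered by their median reaction energies, each with that median and, behind it, the median of how far the bonds have come at its saddle points: 273 steps of the kind a 1,3-dipolar cycloaddition of a nitrile imine to an alkene: -56.0 kcal/mol, 23%; this step's own class, 195 steps: -19.3 kcal/mol, 61%; 210 steps of the kind an electrocyclic ring opening of a cyclobutene: -9.5 kcal/mol, 45%. A next step of this step's class has 8 points to allow for around the class's median: eight of ten or more of its steps keep within that.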